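Which bonds have to be made and broken in `COC(=O)c1ccc([C@H:8]([CH:6]=[CH2:5])[O:1][C:4]#[N:2])cc1>>COC(=O)c1ccc(/[CH:8]=[CH:6]/[CH2:5][N:2]=[C:4]=[O:1])cc1`? The step drawn here, read from left to right, is a [3,3]-sigmatropic rearrangement of an allylic cyanate or thiocyanate to an isocyanate or isothiocyanate. You make N2-C5 and you break O1-C8.

What is the reactant? It is a methyl benzoate, and para to the ester group the benzene ring carries the stereocentre C8. C8 bears one hydrogen, the benzene ring, the vinyl group made of C6 and C5, and O1. O1 is bonded to C4, the carbon of the cyano group, and C4 is triply bonded to N2. Read the chain from O1 one way and you pass C4 and arrive at N2; read it from O1 the other way and you pass C8 and C6 and arrive at C5, the methylene end of the vinyl group, with two hydrogens on it. N2 and C5 are the two chain ends that the new bond joins. At the saddle point, the six reacting atoms O1, C4, N2, C5, C6 and C8 form a ring.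

What happens to the bonds in between? C6-C5 drops to a single bond, and C8-C6 rises to a double bond. C4-O1 rises to a double bond, and N2-C4 goes from a triple to a double bond.

What is new in the product? C5 is now a methylene group bonded to N2, C4 is the centre of the isocyanate group, and C8, no longer a stereocentre, holds the benzene ring on a trans double bond to C6. The methyl ester group stands as it did in the reactant.

Gas phase, electronic energies, barriers from the reactant at its lowest located minimum; the geometries come from B3LYP-D3(BJ)/def2-SVP. From M06-2X/def2-TZVP to ωB97M-V/def2-TZVP this step's barrier goes from 17.0 kcal/mol to 15.2 kcal/mol: by -1.8 kcal/mol. Eight of ten of the 165 steps of its class computed alike show a move between -2.8 kcal/mol and -1.1 kcal/mol, with a median of -2.2 kcal/mol: this step lies inside that span. Add the class's median to a barrier at M06-2X/def2-TZVP: in eight of ten or more of these steps the sum lay within 1.1 kcal/mol of the barrier at ωB97M-V/def2-TZVP; on a next step of the class allow for as much. For this step too the sum came within the allowance: 14.8 kcal/mol, 0.4 kcal/mol from its barrier at ωB97M-V/def2-TZVP.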